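What is the barrier of the step below, and how does its value depend on the kind of energy quoted?

The step is `CCC(=O)[C:5]1=[CH:1][C@@H:9](OC)[C:3]1=O>>CCC(=O)[C:5](/[CH:1]=[CH:9]/OC)=[C:3]=O`. The left side is a four-membered ring with a ketone in it. C3 is the carbonyl carbon of that ring. C5, its neighbour, carries the propanoyl group and is double-bonded to C1, which carries one hydrogen. C9 carries the methoxy group and one hydrogen, and it is joined to both C1 and C3.

Reading across the arrow, C3-C9 breaks. C3-C5 rises to a double bond, C1-C9 rises to a double bond, and C5-C1 drops to a single bond. The methoxy group stays on C9 and the propanoyl group stays on C5.

The step drawn here, read from left to right, is an electrocyclic ring opening of a cyclobutenone to a vinylketene.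

How high does the saddle point stand above the reactant? And what becomes of that height as each term joins the energy?

The level is ωB97M-V/def2-TZVP//B3LYP-D3(BJ)/def2-SVP in the gas phase and the energies are given in electronic energy, unless something else is named; a barrier is counted from the reactant at its lowest located minimum.

The starting point is a barrier in electronic energy above the reactant at its lowest located minimum at ωB97M-V/def2-TZVP//B3LYP-D3(BJ)/def2-SVP in the gas phase that comes to 23.8 kcal/mol. Zero-point energy is the first term to enter. With it, the saddle point stands at a barrier in electronic energy with zero-point energy above the reactant at its lowest located minimum at ωB97M-V/def2-TZVP//B3LYP-D3(BJ)/def2-SVP in the gas phase that comes to 22.4 kcal/mol. For the same term, going from electronic energy to electronic energy with zero-point energy at B3LYP-D3(BJ)/def2-SVP in the gas phase lowers the barrier, counted from the reactant at its lowest located minimum, by 1.5 kcal/mol.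

The enthalpy of activation is the difference in enthalpy between the transition state and the reactant, the electronic energy with zero-point and thermal terms included. For this step the calculation arrives at a barrier in enthalpy above the reactant at its lowest located minimum at ωB97M-V/def2-TZVP//B3LYP-D3(BJ)/def2-SVP in the gas phase that comes to 22.4 kcal/mol. Taken as a shift, going from electronic energy to enthalpy at B3LYP-D3(BJ)/def2-SVP in the gas phase lowers the barrier, counted from the reactant at its lowest located minimum, by 1.4 kcal/mol.

Free energy comes next, and two choices belong to it: the treatment of the low modes and the standard state. With harmonic modes the calculation reaches a barrier in free energy (harmonic, 1 atm) above the reactant at its lowest located minimum at ωB97M-V/def2-TZVP//B3LYP-D3(BJ)/def2-SVP in the gas phase that comes to 22.3 kcal/mol. Expressed as a shift, going from electronic energy to free energy (harmonic, 1 atm) at B3LYP-D3(BJ)/def2-SVP in the gas phase lowers the barrier, counted from the reactant at its lowest located minimum, by 1.5 kcal/mol. Keeping those modes and changing the standard state brings a barrier in free energy (harmonic, 1 M) above the reactant at its lowest located minimum at ωB97M-V/def2-TZVP//B3LYP-D3(BJ)/def2-SVP in the gas phase that comes to 22.3 kcal/mol. The low modes after Grimme then give a barrier in free energy (low modes after Grimme, 1 atm) above the reactant at its lowest located minimum at ωB97M-V/def2-TZVP//B3LYP-D3(BJ)/def2-SVP in the gas phase that comes to 22.2 kcal/mol. Their partner in the other standard state is a barrier in free energy (low modes after Grimme, 1 M) above the reactant at its lowest located minimum at ωB97M-V/def2-TZVP//B3LYP-D3(BJ)/def2-SVP in the gas phase that comes to 22.2 kcal/mol.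

Where does the step lead? The step has a reaction energy of -13.0 kcal/mol in electronic energy between the minima at the two ends of the path at ωB97M-V/def2-TZVP//B3LYP-D3(BJ)/def2-SVP in the gas phase. The path shows a reaction energy of -15.8 kcal/mol in electronic energy between the minima at the two ends of the path at B3LYP-D3(BJ)/def2-SVP in the gas phase.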